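`CC[N:1]=[N+:9]=[N-:3].CC[C:4](C)=[CH2:7]`

Let us walk through this one, and let us start with the bonds. N1-C4 forms and N3-C7 forms; these are the two new bonds, and nothing in the drawing breaks outright. The whole change is `CC[N:1]=[N+:9]=[N-:3].CC[C:4](C)=[CH2:7]>>CC[N:1]1[N:9]=[N:3][CH2:7][C@@:4]1(C)CC`.

Look at the two partners. The azide `CC[N:1]=[N+:9]=[N-:3]` carries an ethyl group on N1, then the central N9 with its formal positive charge, then the terminal N3 with the formal negative charge. The alkene `CC[C:4](C)=[CH2:7]` has a methylene end, C7, and a carbon C4 that bears a methyl group and an ethyl group. What do you get when both ends of the azide join both ends of the alkene? You get `CC[N:1]1[N:9]=[N:3][CH2:7][C@@:4]1(C)CC`, a ring of five atoms as drawn, in which N1 sits next to C4 and N3 next to C7. In the drawing C4-C7 drops to a single bond, and N1-N9 drops to a single bond as well. C4 now holds four different neighbours, so it is a stereocentre in the product.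

At the saddle point the reacting atoms form a ring of five atoms. That leaves you with several open questions. Where on the path does the transition state lie? How high is it? How long are the two new bonds there, and what bond orders do they carry? Do the bond changes come in one go or in separate episodes?

You need two conventions to follow the path. On energies: unless something else is named, an energy here is an electronic energy at B3LYP-D3(BJ)/def2-SVP in the gas phase, and a barrier is counted from the complex of the two partners. On bonding: bond orders are Wiberg bond orders in the IAO basis.

Start at the reactant end of the stretch and look at the two gaps that have to close, from N1 to C4 and from N3 to C7. In the calculation, at 3% of the stretch of the path in which the bonds change the electronic energy at B3LYP-D3(BJ)/def2-SVP in the gas phase is 10.8 kcal/mol above the complex of the two partners, with N1-C4 at 2.53 Å (bond order 0.05), N3-C7 at 2.60 Å (0.06).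

What do you watch next? Keep your eye on the same two distances and on the energy, and move on to the top of the profile. Where is that top? The transition state lies at 43% of the stretch of the path in which the bonds change. There, at 43% of the stretch of the path in which the bonds change the electronic energy at B3LYP-D3(BJ)/def2-SVP in the gas phase is 19.3 kcal/mol above the complex of the two partners, with N1-C4 at 2.20 Å (bond order 0.29), N3-C7 at 2.12 Å (0.38). How does that position count? Judged by how far the bond changes have come, the transition state is early.

Now the question of episodes. Along the path the bonds change in one stage. You can also ask of each new bond where its own midpoint comes. For the bond at the substituted carbon, N1-C4 reaches half of its change at 59% of the stretch of the path in which the bonds change. For the bond at the methylene end, N3-C7 reaches half of its change at 51% of that stretch.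

That leaves the height. The path you have just followed has a barrier of 19.3 kcal/mol in electronic energy above the complex of the two partners at B3LYP-D3(BJ)/def2-SVP in the gas phase. And if the energy is taken again on the same geometries with the second method? Then the computed result is a barrier of 24.7 kcal/mol in electronic energy above the complex of the two partners at ωB97M-V/def2-TZVP//B3LYP-D3(BJ)/def2-SVP in the gas phase.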